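Here is the step as drawn: `O=C(/C=C/c1ccccc1)c1c(c2ccoc2c([c:4]1[O-:5])CC=C)OC.C=C[CH2:8][Br:1]>>c1cc2c(OC)c([c:4]([O:5][CH2:8]C=C)c(c2o1)CC=C)C(/C=C/c1ccccc1)=O.[Br-:1]`. O5 carries the negative charge and sits on ring carbon C4. One ring neighbour of C4 bears an allyl group, the other a ketone whose chain runs through a carbon-carbon double bond to a phenyl ring. On the other partner, C8 is a methylene carbon with Br1 on it and a vinyl group next to it. Reading across the arrow, O5-C8 is the new bond, C8-Br1 breaks, and the bromine leaves as bromide. In kind, the step is a substitution of halide by an aryloxide. How high is the barrier for this step, in which kind of energy, and counted from what?

I take my numbers in the setting: gas-phase electronic energy, with barriers counted from the isolated molecules, unless noted. OrbMol v2 (a neural network potential) provided the energies and structures. The saddle point stands at a 2.8 kcal/mol barrier, in electronic energy, above the separate molecules. A single starting conformer underlies the barrier.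

What becomes of that figure when the kind of energy changes to free energy? The treatment of low modes after Grimme gives each vibration an entropy between that of a harmonic oscillator and that of a free rotor, the softer the vibration the nearer to the rotor, while zero-point energy and enthalpy stay harmonic. Free energy (298 K and 1 atm, low modes treated after Grimme) instead of electronic energy raises the barrier measured from the separate molecules by 14.1 kcal/mol. That puts the same saddle point at a 16.9 kcal/mol barrier, in free energy, above the isolated molecules.

Now the zero: do we count from the two molecules apart, or from the pair they make when they lie together? From the two partners' complex the electronic barrier is 11.4 kcal/mol higher than from the separated molecules. The saddle point then stands at a 14.2 kcal/mol barrier, in electronic energy, above the complex of the two partners. Changing the kind of energy once more, the figure comes to a 15.3 kcal/mol barrier, in free energy, above the partners' complex. The potential stands in for ωB97M-V in def2-TZVPD.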